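`CCO/[C:6]([CH3:7])=[CH:4]/[C:8](C)=[N:3]/C`

Which quantity changes from member to member along with the barrier when one group is varied in a shift of hydrogen from carbon to nitrogen along an unsaturated chain?

The position that varies is C6, and nine groups are tried on it: ethoxy, nitro, tert-butyl, trimethylsilyl, chloro, 4-fluorophenyl, cyano, fluoro and methoxycarbonyl. The ethoxy member shows the reaction that all nine share: `CCO/[C:6]([CH3:7])=[CH:4]/[C:8](C)=[N:3]/C>>CCO[C:6](=[CH2:7])/[CH:4]=[C:8](/C)[NH:3]C`. Its reactant `CCO/[C:6]([CH3:7])=[CH:4]/[C:8](C)=[N:3]/C` carries the methyl carbon C7 on C6, and C6 is doubly bonded to C4. C4 is joined to C8, which bears a methyl group and is doubly bonded to N3. N3 bears a methyl group of its own. H7 sits on C7 in the reactant and on N3 in the product `[CH2:7]=[C:6](/[CH:4]=[C:8](/C)[NH:3]C)OCC`. As drawn, H7-C7 breaks and H7-N3 forms. The chain between them changes in the same step: C7-C6 rises to a double bond, C6-C4 drops to a single bond, C4-C8 rises to a double bond, and C8-N3 drops to a single bond.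

What differs is the group on C6 alone. C6 is the direct neighbour of C7, the carbon that gives up H7, and stands three bonds from N3 along the chain. The methyl groups on C8 and N3 are drawn alike in every member. The groups can be sorted by the atom that joins them to C6. Ethoxy joins through oxygen, as `CCO/[C:6]([CH3:7])=[CH:4]/[C:8](C)=[N:3]/C` shows, and nitro joins through nitrogen, as in `C/[N:3]=[C:8](C)/[CH:4]=[C:6](\[CH3:7])[N+](=O)[O-]`. Trimethylsilyl joins through silicon. Chloro and fluoro are single halogen atoms on C6, as in `C/N=C(C)/C=C(\C)F`. The remaining four join through carbon: in tert-butyl that carbon bears three methyl groups, in 4-fluorophenyl it belongs to a benzene ring, in cyano it is triply bonded to nitrogen, and in methoxycarbonyl it is doubly bonded to oxygen.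

How high is the barrier in each member? Energies are given in electronic energy at ωB97M-V/def2-TZVP//B3LYP-D3(BJ)/def2-SVP in the gas phase and a barrier is counted from the reactant at its lowest located minimum, unless something else is named. With oxygen on C6 in one member and nitrogen in the other, the barrier in electronic energy above the reactant at its lowest located minimum at ωB97M-V/def2-TZVP//B3LYP-D3(BJ)/def2-SVP in the gas phase for the ethoxy member, 27.7 kcal/mol, and that for the nitro member, 27.4 kcal/mol, are about the same. With a carbon and a silicon on C6, each bearing three methyl groups, the barrier in electronic energy above the reactant at its lowest located minimum at ωB97M-V/def2-TZVP//B3LYP-D3(BJ)/def2-SVP in the gas phase for the tert-butyl member, 26.8 kcal/mol, and that for the trimethylsilyl member, 27.6 kcal/mol, are about the same. With a halogen on C6 in one member and a benzene ring in the other, the barrier in electronic energy above the reactant at its lowest located minimum at ωB97M-V/def2-TZVP//B3LYP-D3(BJ)/def2-SVP in the gas phase for the chloro member, 26.0 kcal/mol, is lower than that for the 4-fluorophenyl member, 27.4 kcal/mol. With carbon on C6 in one member and a halogen in the other, the barrier in electronic energy above the reactant at its lowest located minimum at ωB97M-V/def2-TZVP//B3LYP-D3(BJ)/def2-SVP in the gas phase for the cyano member, 27.7 kcal/mol, is higher than that for the fluoro member, 25.8 kcal/mol. The remaining group comes out with a barrier of 27.8 kcal/mol in electronic energy above the reactant at its lowest located minimum at ωB97M-V/def2-TZVP//B3LYP-D3(BJ)/def2-SVP in the gas phase for the methoxycarbonyl member. The nine barriers span a range of 2.0 kcal/mol between the lowest and the highest value of the barrier in electronic energy above the reactant at its lowest located minimum at ωB97M-V/def2-TZVP//B3LYP-D3(BJ)/def2-SVP in the gas phase in the series.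

Now the search for a quantity that moves with these barriers, one at a time, beginning at the transition state. By bond order is meant the Wiberg bond order in the IAO basis, by charge the IAO charge, at B3LYP-D3(BJ)/def2-SVP. Where does the transition state lie between reactant and product? The transition state is central in all nine members. Which of the two bonds to H7 has come further in the ethoxy member? At the transition state of the ethoxy member, H7-C7 and H7-N3 are about equally far along. H7-N3 has covered 51% of the way to its product bond order at the transition state of the ethoxy member, and H7-C7 has covered 54% of the way to its product bond order. The fluoro member bears a halogen on C6 and has its own pair of values. H7-N3 has covered 49% of the way to its product bond order at the transition state of the fluoro member, and H7-C7 has covered 52% of the way to its product bond order. Next comes the cyano member, with carbon on C6. H7-C7 and H7-N3 are about equally far along at the transition state of the cyano member.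

What of the reaction energy? The same two groups compared above serve as a test case. The cyano group gives a reaction energy for the cyano member of 0.4 kcal/mol in electronic energy between the reactant and the product, each at its lowest located minimum at ωB97M-V/def2-TZVP//B3LYP-D3(BJ)/def2-SVP in the gas phase. The fluoro group gives a reaction energy for the fluoro member of 1.7 kcal/mol in electronic energy between the reactant and the product, each at its lowest located minimum at ωB97M-V/def2-TZVP//B3LYP-D3(BJ)/def2-SVP in the gas phase. The chloro group gives a reaction energy for the chloro member of 3.1 kcal/mol in electronic energy between the reactant and the product, each at its lowest located minimum at ωB97M-V/def2-TZVP//B3LYP-D3(BJ)/def2-SVP in the gas phase. The methoxycarbonyl group gives a reaction energy for the methoxycarbonyl member of 3.3 kcal/mol in electronic energy between the reactant and the product, each at its lowest located minimum at ωB97M-V/def2-TZVP//B3LYP-D3(BJ)/def2-SVP in the gas phase.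

Then the charges, atom by atom. The atom that takes up H7 is N3. The ethoxy member has a charge of -0.29 e on N3 at the transition state of the ethoxy member. The nitro member has a charge of -0.25 e on N3 at the transition state of the nitro member. The atom that gives up H7 is C7, and here all nine members can stand in one line. In rising order of the charge on C7 at the transition state: the fluoro member, -0.51 e, and the ethoxy member, -0.50 e, about the same; the 4-fluorophenyl member, -0.47 e, and the chloro member, -0.47 e, and the tert-butyl member, -0.47 e, and the nitro member, -0.46 e, and the cyano member, -0.45 e, and the methoxycarbonyl member, -0.45 e, and the trimethylsilyl member, -0.45 e, about the same. The atom that carries the varied group is C6, and its charge can be read before any bond has changed. In rising order of the charge on C6 at the reactant end of the path: the trimethylsilyl member, -0.22 e; the methoxycarbonyl member, -0.01 e, and the cyano member, 0.01 e, about the same; the 4-fluorophenyl member, 0.06 e, and the chloro member, 0.06 e, and the tert-butyl member, 0.06 e, about the same; the nitro member, 0.09 e; the ethoxy member, 0.26 e; the fluoro member, 0.35 e. What does a straight line through these values against the barriers give? Across the series the barrier in electronic energy above the reactant at its lowest located minimum at ωB97M-V/def2-TZVP//B3LYP-D3(BJ)/def2-SVP in the gas phase shows no usable straight-line relation with the charge on C6 at the reactant end of the path.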